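What happens to the bonds in the step `C[O:6][CH:2](N)/[N:8]=[CH:9]\C>>C[O:6][CH:9](C)/[N:8]=[CH:2]/N`, and how high is its barrier?

In the reactant `C[O:6][CH:2](N)/[N:8]=[CH:9]\C`, C2 carries an amino group and a methoxy group bound through O6. C2 is also bound to N8, which is double-bonded to C9, and C9 carries a methyl group. In the product `C[O:6][CH:9](C)/[N:8]=[CH:2]/N`, the methoxy group sits on C9 beside the methyl group, and C2 bears the amino group and a double bond to N8. Reading the two structures side by side, C9-O6 forms, C2-O6 breaks, C9-N8 drops to a single bond and C2-N8 rises to a double bond. At the transition state the reacting atoms O6, C2, N8 and C9 form a ring of four atoms. Throughout, by bond order is meant the Wiberg bond order in the IAO basis.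

The forecaster reasoned that the lone pair of the amino group would feed the emptying orbital at C2 and push out O6. It reasoned that the methyl group on C9 would help the receiving carbon only weakly. The forecaster concluded that C2-O6 would stretch before C9-O6 had much substance. The forecaster argued that orbital overlap across the short nitrogen-carbon framework would be poor, and it expected this to cost energy at the transition state. The forecaster judged that the transition state would sit midway through the bond changes. It expected a single passage with no second phase behind the transition state.

Unless something else is named, an energy here is an electronic energy at B3LYP-D3(BJ)/def2-SVP in the gas phase, and a barrier is counted from the minimum at the reactant end of the path. For O6 and its two carbons, 1% into the stretch of the path in which the bonds change, the electronic energy at B3LYP-D3(BJ)/def2-SVP in the gas phase stands at 15.9 kcal/mol above the minimum at the reactant end of the path; C9-O6 is 2.57 Å long (bond order 0.02), C2-O6 is 1.55 Å long (0.81).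

Where does the transition state lie? The transition state comes at 54% of the stretch of the path in which the bonds change. The blind forecast that the transition state would be central holds: judged by how far the bond changes have come, the transition state is central.

How high is it? In the calculation, the saddle point stands at a barrier of 43.4 kcal/mol in electronic energy above the minimum at the reactant end of the path at B3LYP-D3(BJ)/def2-SVP in the gas phase. Beside it stands a barrier of 48.9 kcal/mol in electronic energy above the minimum at the reactant end of the path at ωB97M-V/def2-TZVP//B3LYP-D3(BJ)/def2-SVP in the gas phase. On the height, the blind forecast of 36.0 kcal/mol for the barrier in electronic energy above the minimum at the reactant end of the path at B3LYP-D3(BJ)/def2-SVP in the gas phase lies 7.4 kcal/mol under the calculated value.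

Do the two carbon-oxygen bonds change together or one after the other? The blind forecast that C2-O6 would change before C9-O6 along the path holds: along the path C9-O6 lags behind C2-O6. C2-O6 is half changed at 36% of the stretch of the path in which the bonds change, and C9-O6 is half changed at 67% of that stretch. As for the shape of the path, the blind forecast that the path would run in one stage holds: along the path the bonds change in one stage.

Turning to the same two bonds, 98% into the stretch of the path in which the bonds change, the electronic energy at B3LYP-D3(BJ)/def2-SVP in the gas phase stands at 17.7 kcal/mol above the minimum at the reactant end of the path; C9-O6 is 1.53 Å long (bond order 0.85), C2-O6 is 2.31 Å long (0.04).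

At 98% of that stretch the path is not yet at its end: the energy there lies 28.4 kcal/mol above the minimum at the product end of the path. The calculation gives a reaction energy of -10.7 kcal/mol in electronic energy between the minima at the two ends of the path at B3LYP-D3(BJ)/def2-SVP in the gas phase.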